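On seeing the structures, the forecaster thought of a fragmentation in which six atoms close a ring at the transition state. The reactant is `[H]/N=C(/C)C(=O)OC`, with labels `C/[C:5](=[N:6]/[H])[C:3](=O)[O:7][CH3:2]`, and the whole step reads `C/[C:5](=[N:6]/[H])[C:3](=O)[O:7][CH3:2]>>[CH4:2].C[C:5]#[N:6].O=[C:3]=[O:7]`. As drawn, the ring runs through H6, N6, C5, C3, O7 and C2. Between reactant and products C2-H6 forms, while N6-H6 breaks, C3-C5 breaks and C2-O7 breaks. The products are methane `C`, the nitrile `CC#N` and carbon dioxide `O=C=O`.

The forecaster judged the methyl carbon to be the difficult part. It reasoned that this carbon would have to accept a hydrogen while releasing oxygen, in a geometry that the ring should force to be bent. The forecaster argued that hydrogen transfer to carbon would be harder than transfer to oxygen or nitrogen, and that no neighbouring group would stabilise the partial charges arising at the methyl carbon. It reasoned that the nitrile and the carbon dioxide would be only partly developed at the saddle point, so that their stabilisation should arrive late. A demanding barrier was therefore expected. For the geometry, the forecaster pictured the new bond to hydrogen as clearly stretched, and it expected the bond from methyl carbon to oxygen to be lengthened. With the heavy-atom bond also thought to be partly cleaved, the forecaster concluded that the transition state would be central.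

Now the calculation, geometry before energy. The optimised saddle point has lengths of 1.57 Å for C2-H6 and 1.09 Å for N6-H6 and 1.64 Å for C3-C5 and 2.26 Å for C2-O7 at the transition state. How much bonding these distances carry needs a definition: charges are IAO charges and bond orders are Wiberg bond orders in the IAO basis, at B3LYP-D3(BJ)/def2-SVP on the data set's geometries. Around the methyl carbon the calculation gives C2-O7 with a bond order of 0.37 at the transition state and C2-H6 with a bond order of 0.21. Expressed as shares of the change, C2-O7 has made 61% of its change in bond order, and C2-H6 has made 21% of its change in bond order. For the other two breaking bonds, the bond order of N6-H6 at the transition state, 0.71, and that of C3-C5, 0.75, are about the same. Set against the carbon-oxygen bond, at the transition state, C3-C5 is less advanced than C2-O7, and at the transition state, N6-H6 is less advanced than C2-O7. Over the whole ring, on average the four forming and breaking bonds stand at 31% of their change in bond order at the transition state. The charges at the two partners of the breaking ester bond come out as C2 with a charge of -0.30 e and O7 with a charge of -0.42 e.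

The energies need their convention stated: barriers are counted from the reactant as the data set optimised it on its own; unless something else is named they are given in electronic energy, in the gas phase, at B3LYP-D3/TZVP. The RGD1 data set reports no path followed from this saddle point at a DFT level; it assigned the saddle point to this reaction with a trained classifier; the energies, at B3LYP-D3/TZVP, are the set's own, and the bond orders and charges are ours, at B3LYP-D3(BJ)/def2-SVP on the set's geometries. The calculation gives a 74.6 kcal/mol barrier in electronic energy at B3LYP-D3/TZVP in the gas phase (above the reactant as the data set optimised it on its own). For the balance between the two sides it gives a reaction energy in electronic energy at B3LYP-D3/TZVP in the gas phase (between the molecules of the two sides, each as the data set optimised it on its own) that comes to -17.9 kcal/mol. The way back from the three products has a 92.5 kcal/mol reverse barrier in electronic energy at B3LYP-D3/TZVP in the gas phase (above the separate products, each as the data set optimised it on its own).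

The verdicts can then be taken item by item. On the height of the barrier: the blind forecast of 55.0 kcal/mol for the barrier in electronic energy at B3LYP-D3/TZVP in the gas phase (above the reactant as the data set optimised it on its own) was 19.6 kcal/mol too low. On the forming bond to hydrogen: the blind forecast of 1.45 Å for C2-H6 at the transition state was 0.12 Å too short, which counts as a hit. On the breaking bond at the methyl carbon: the forecast of 1.95 Å for C2-O7 was 0.31 Å too short. On the position of the saddle point: the blind forecast that the transition state would be central does not hold: this is an early transition state.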